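Read as drawn, the azide `N#CC[N:7]=[N+:4]=[N-:9]` carries a cyanomethyl group on N7, while N4 sits in the middle of the chain of three nitrogens and N9 is its free end. The alkyne `[CH:3]#[C:8]SC` bears a methylthio group on C8 and only a hydrogen on C3. Two bonds form, N7-C8 and N9-C3, and the reacting atoms make a ring of five atoms at the transition state. In the triazole `CSc1cnnn1CC#N` the methylthio group stands on the carbon next to the nitrogen that holds the cyanomethyl group.

The forecaster reasoned that the azide must bend and the alkyne give up triple-bond character before any gain from the new ring arrives. It thought that the cyanomethyl group would make the azide a better acceptor and that the sulfur lone pair would make the alkyne a better donor. That pairing should bring the barrier below that of an unactivated pair. The forecaster mistakenly judged this orientation to be the poorer polarity match (joining the nucleophilic C3 to the electrophilic N9 is in fact the better one), and it expected the two neighbouring substituents to add to the cost. For the reaction energy, the forecaster argued that two pi bonds would be traded for two sigma bonds within a stable ring, and it expected the substituents to change this hardly at all.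

A convention is needed at this point: unless something else is named, an energy here is an electronic energy at ωB97M-V/def2-TZVP on geometries from B3LYP-D3(BJ)/def2-SVP in the gas phase, and a barrier is counted from the separated molecules. For the approach of the two free molecules the calculation gives a 17.5 kcal/mol barrier in electronic energy above the separated molecules at ωB97M-V/def2-TZVP//B3LYP-D3(BJ)/def2-SVP in the gas phase. On the height of the saddle point, the blind forecast of 22.0 kcal/mol for the barrier in electronic energy above the separated molecules at ωB97M-V/def2-TZVP//B3LYP-D3(BJ)/def2-SVP in the gas phase was 4.5 kcal/mol too high. The product side comes out with a -72.8 kcal/mol reaction energy in electronic energy between the separate, relaxed molecules of the two sides at ωB97M-V/def2-TZVP//B3LYP-D3(BJ)/def2-SVP in the gas phase. The blind forecast of -60.0 kcal/mol for the reaction energy in electronic energy between the separate, relaxed molecules of the two sides at ωB97M-V/def2-TZVP//B3LYP-D3(BJ)/def2-SVP in the gas phase was 12.8 kcal/mol too high.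

The same saddle point can also be referred to the complex that azide and alkyne form on meeting, and the optimised structures then yield a 22.9 kcal/mol barrier in electronic energy above the complex of the two partners at ωB97M-V/def2-TZVP//B3LYP-D3(BJ)/def2-SVP in the gas phase. At the level of the geometries themselves, counted from the complex of the two partners the barrier in electronic energy at B3LYP-D3(BJ)/def2-SVP in the gas phase is 7.7 kcal/mol higher than counted from the separated molecules. One caution: in a basis of this size each partner borrows the other's basis functions once the two are close, which lowers the complex and the transition state by a few kcal/mol against the separated molecules (basis-set superposition).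

The remaining variable covered by the calculations is the level applied to these fixed geometries: with the saddle point and the minima on both sides kept as optimised at B3LYP-D3(BJ)/def2-SVP, the barrier in electronic energy above the separated molecules in the gas phase comes to 11.5 kcal/mol at B3LYP-D3(BJ)/def2-SVP, 16.6 kcal/mol at B3LYP/6-31G(d), 15.5 kcal/mol at M06-2X/6-31G(d), 16.1 kcal/mol at ωB97X-D/def2-SVP and 17.5 kcal/mol at ωB97M-V/def2-TZVP. Expressed as shifts against the geometry's own level, going from B3LYP-D3(BJ)/def2-SVP to B3LYP/6-31G(d)//B3LYP-D3(BJ)/def2-SVP, in electronic energy in the gas phase, raises the barrier, counted from the separated molecules, by 5.1 kcal/mol. For the second functional, going from B3LYP-D3(BJ)/def2-SVP to M06-2X/6-31G(d)//B3LYP-D3(BJ)/def2-SVP, in electronic energy in the gas phase, raises the barrier, counted from the separated molecules, by 4.0 kcal/mol. Finally, going from B3LYP-D3(BJ)/def2-SVP to ωB97X-D/def2-SVP//B3LYP-D3(BJ)/def2-SVP, in electronic energy in the gas phase, raises the barrier, counted from the separated molecules, by 4.6 kcal/mol.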